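How close does a forecast made from the structures alone come to the calculation on this step?

Let us begin with what the forecaster could see, and what not. The forecaster could see the drawn structures, the bonds that change, the level, the medium and what was asked, and it could see no number of the calculation. We can start from the same drawing. The step as drawn is `COC[C:9](C(=O)OC)=[CH2:2].C[C:1](=[O:5])[O:7][OH:6]>>COC[C@:9]1(C(=O)OC)[CH2:2][O:6]1.C[C:1]([OH:5])=[O:7]`. As drawn, from left to right, this step is an epoxidation of an alkene by a peracid (the Prilezhaev reaction). Partner A is `[CH2:2]=[C:9](COC)C(=O)OC`, which bears C2 and C9, and partner B is `C[C:1](=[O:5])[O:7][OH:6]`, which bears C1, O5, O6, O7 and H6.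

Take partner A. C2 is the methylene end of the double bond, and C9 is the other end, which bears the ester group and the methoxymethyl group. In partner B, C1 carries a methyl group, O5 by a double bond and O7 by a single bond, and O7 is joined to O6, which bears H6. As drawn, C2-O6 and C9-O6 form, while O6-O7 and O6-H6 break and H6-O5 forms. C2-C9 drops to a single bond, C1-O5 drops to a single bond and O7-C1 rises to a double bond. The first product holds a three-membered ring of two carbons and one oxygen.

Now the forecaster's line of thought. The forecaster reasoned that the ester group on C9 would draw electron density from the double bond. It expected weaker donation from that bond into the breaking O6-O7 bond, and that should raise the barrier relative to a simple alkene. The forecaster reasoned that the methoxymethyl group would do little to compensate. The forecaster expected C9-O6 to be the longer of the two bonds to O6 on account of the substitution and the ester group on C9. It expected the proton transfer to lag, with O6-H6 still largely intact and H6-O5 still open. The forecaster concluded that the transition state would be central, with long forming bonds, a proton still close to O6 and a stretched O6-O7 bond.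

Let us turn to the calculation, taking the height of the climb to begin with. Unless something else is named, barriers are counted from the separated molecules and given in electronic energy, in the gas phase, at ωB97M-V/def2-TZVP//B3LYP-D3(BJ)/def2-SVP. The barrier in electronic energy above the separated molecules in the gas phase, always with the saddle point and the minima on both sides as optimised at B3LYP-D3(BJ)/def2-SVP, comes to 11.7 kcal/mol at B3LYP-D3(BJ)/def2-SVP, 28.7 kcal/mol at M06-2X/def2-TZVP, 21.6 kcal/mol at ωB97X-D/6-311+G(d,p), 22.2 kcal/mol at ωB97X-D/def2-SVP and 24.6 kcal/mol at ωB97M-V/def2-TZVP. The blind forecast of 23.0 kcal/mol for the barrier in electronic energy above the separated molecules at ωB97M-V/def2-TZVP//B3LYP-D3(BJ)/def2-SVP in the gas phase lies 1.6 kcal/mol under the calculated value and counts as a hit. The whole step comes with a -46.9 kcal/mol reaction energy at ωB97M-V/def2-TZVP//B3LYP-D3(BJ)/def2-SVP in the gas phase, in electronic energy, between the separate, relaxed molecules of the two sides.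

Next, the saddle point itself, which has a single imaginary frequency of 454i cm-1. The path runs in one stage. C2-O6 makes up 41% of the stretching of the several forming and breaking bonds in the imaginary mode, and O6-O7 makes up 32% of the stretching of the several forming and breaking bonds in the imaginary mode.

Look at the two new bonds to O6 in the optimised structure, which has C2-O6 measuring 1.93 Å at the transition state and C9-O6 measuring 2.15 Å. The forecast of 2.32 Å for C9-O6 is 0.17 Å longer than the calculated value.

The proton sits between two oxygens, with O6-H6 measuring 1.02 Å and H6-O5 measuring 1.62 Å. The forecast of 1.50 Å for H6-O5 is 0.12 Å shorter than the calculated value.

The peroxide link shows O6-O7 measuring 1.43 Å at the reactant end of the path and O6-O7 measuring 1.85 Å at the transition state.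

Now we can ask about charges and bond orders. The charges are IAO charges and the bond orders are of Wiberg's kind, in the IAO basis, at B3LYP-D3(BJ)/def2-SVP. Partner A has given up 0.31 e of charge at the transition state, and partner B has taken up 0.31 e of charge at the transition state. On the atom O7 the path has a charge of -0.18 e on O7 at the reactant end of the path and a charge of -0.34 e on O7 at the transition state. The bond order of C2-O6 at the transition state, 0.40, is larger than that of C9-O6, 0.25, and the bond order of O6-H6 at the transition state, 0.70, is larger than that of O6-O7, 0.50. The remaining bonds on our list show C2-C9 with a bond order of 1.43 at the transition state, O7-C1 with a bond order of 1.33 and C1-O5 with a bond order of 1.57.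

That leaves the position of the saddle point on the path. C2-O6 has covered 43% of the way to its product bond order, and C9-O6 has covered 28% of the way to its product bond order. O6-O7 has covered 49% of the way to its product bond order, and H6-O5 has covered 20% of the way to its product bond order. O6-H6 has covered 8% of the way to its product bond order. Along the path H6-O5 and O6-H6 change together. On average the several forming and breaking bonds stand at 30% of their change in bond order at the transition state, and the structure has a synchronicity of 0.73 at the transition state. The blind forecast that the transition state would be central does not hold: the saddle point is early.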